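`[CH2:7]=[N+:9]=[N-:3].COC(OC)[CH:4]=[C:6](C)C>>COC(OC)[C@@H:4]1[CH2:7][N:9]=[N:3][C:6]1(C)C`

`[CH2:7]=[N+:9]=[N-:3].CC(C)(C)[CH:4]=[C:6](C)C>>CC(C)(C)[C@@H:4]1[CH2:7][N:9]=[N:3][C:6]1(C)C`

The two reactions drawn here belong to one class: read from left to right, each is a 1,3-dipolar cycloaddition of a diazo compound to an alkene.

One change separates the two drawings: the group on C4. In the dimethoxymethyl member that group is a carbon bearing one hydrogen and two methoxy groups; in the tert-butyl member it is a carbon bearing three methyl groups. Everything else is shared, so one description covers both.

Note to self on the partners. The diazo partner is diazomethane: methylene carbon C7 is double-bonded to N9, which has the positive formal charge, and N9 is double-bonded to terminal N3, which has the negative one. The alkene has its double bond between C4 and C6. C6 bears two methyl groups; C4 bears one hydrogen and the varied group.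

Two bonds form: C7-C4 and N3-C6. No bond is drawn as breaking outright: C7-N9 drops to a single bond, and C4-C6 drops to a single bond.

The varied group sits directly on C4, a reacting atom that gains a bond to C7. The group's own atoms keep all their bonds as drawn.

Each product is a five-membered ring of C4, C7, N9, N3 and C6, a cyclic azo compound with its double bond between N3 and N9. It keeps the two methyl groups on C6 and the varied group on C4, which is drawn as a stereocentre.

Gaps of 1.0 kcal/mol or less are left uncalled; the numbers compared are barriers at B3LYP-D3(BJ)/def2-SVP in the gas phase; no structure is optimised anew for the other kind of energy: geometries and harmonic frequencies are those of B3LYP-D3(BJ)/def2-SVP; for either member a barrier is the height above the separated molecules; a zero-point-corrected energy holds the electronic energy and the zero-point energy of the harmonic vibrations.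

The dimethoxymethyl member's barrier stands at 13.8 kcal/mol and the tert-butyl member's at 16.0 kcal/mol in electronic energy, a gap of 2.2 kcal/mol with the dimethoxymethyl member as the lower.

For the dimethoxymethyl member the barrier in the zero-point-corrected energy is 15.7 kcal/mol, for the tert-butyl member it is 17.9 kcal/mol, a gap of 2.2 kcal/mol with the dimethoxymethyl member as the lower.

From electronic energy to the zero-point-corrected energy the dimethoxymethyl member's barrier moves by +1.9 kcal/mol and the tert-butyl member's by +1.9 kcal/mol; the gap, the tert-butyl member's barrier less the dimethoxymethyl member's, stays at +2.2 kcal/mol: unchanged to the tenth.

Over 144 counted pairs, made of 164 reactions of this class, by size, the median move is 1.9 kcal/mol for a barrier and 0.2 kcal/mol for a gap, and eight gaps of ten move by 0.3 kcal/mol or less; the order that is called in electronic energy, in 120 pairs, stands in the zero-point-corrected energy in 120, is turned round in none and is too close to call in none; this pair is one of those counted.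

Turning to a further pair of the class, the gap in the zero-point-corrected energy is usually found within 0.3 kcal/mol of the gap in electronic energy; a single barrier is another matter: its median move, 1.9 kcal/mol, is at least twice the gap's, 0.2 kcal/mol; what is counted is what the change of the kind of energy does to a pair's gap, not the error of the harmonic treatment.

This pair's gap moves by 0.0 kcal/mol, within the allowance of 0.3 kcal/mol; the dimethoxymethyl member has the lower barrier in electronic energy and in the zero-point-corrected energy alike: the order holds.

How often such an estimate holds was counted on some computed cases of the class; for further cases it may hold less often.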